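`C=[C:3](N)[N:7](N)[C:4](O)=[O:9]`

C3-O9 forms and N7-C3 breaks in this step: `C=[C:3](N)[N:7](N)[C:4](O)=[O:9]>>C=[C:3](N)[O:9]/[C:4](O)=[N:7]/N`. The steps classed with this one are steps that start from one molecule, taken from two public data sets and computed anew; they share one pattern of bonds with it: a carbon-oxygen bond forms, a carbon-nitrogen bond breaks, a carbon-nitrogen single bond becomes a double bond and a carbon-oxygen double bond becomes a single bond. For the class it counts which bonds change and which of them share an atom, nothing else in the molecule; no member has more than 10 non-hydrogen atoms.

Notes for later, reactant first. It is an open chain with no ring. C3 is an alkene carbon: it carries a methylene end through its double bond, an amino group, and N7. N7 has three neighbours: C3, C4 and the nitrogen of a second amino group. C4 is the carbon of an acid group sitting on N7, with O9 as its carbonyl oxygen and a hydroxyl group beside it. C3 and O9 are three bonds apart, through N7 and C4, and the alkene unit around C3 has to pass from N7 over to O9. At the saddle point the reacting atoms C3, N7, C4 and O9 form a ring of four atoms. N7-C4 rises to a double bond and C4-O9 drops to a single bond. In the product O9 bridges C3 and C4. C3 now bears O9 in place of N7, C4 bears a singly bound O9 next to its hydroxyl group, and N7, with its amino group, has two neighbours.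

Gas phase, electronic energies, barriers from the minimum at the reactant end of the path; the geometries come from B3LYP-D3(BJ)/def2-SVP. From M06-2X/def2-TZVP to ωB97M-V/def2-TZVP this step's barrier goes from 69.6 kcal/mol to 67.4 kcal/mol: by -2.2 kcal/mol. Over 122 steps of the class, computed alike, that change has a median of -2.3 kcal/mol; its middle eight tenths run from -3.6 kcal/mol to -1.6 kcal/mol: this step lies inside that span. For a next step computed alike expect the barrier at ωB97M-V/def2-TZVP within 1.3 kcal/mol of its barrier at M06-2X/def2-TZVP plus the class's median: in the class itself that held for eight of ten or more of the steps. If nothing is added, this step's barrier at M06-2X/def2-TZVP is 2.2 kcal/mol off the one at ωB97M-V/def2-TZVP; the sum with the median, 67.3 kcal/mol, is 0.1 kcal/mol off, within the allowance. This step belongs to the 122 steps counted.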